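The reaction as drawn is `C[C:5]1=[CH:12][CH:13]=[C:10]([N+](=O)[O-])[CH2:7][CH2:1]1.Cl[C:4]#[CH:11]>>C[c:5]1[cH:12][cH:13][c:10]([N+](=O)[O-])[cH:7][cH:1]1.Cl[CH:4]=[CH2:11]`. On the six-membered ring of `C[C:5]1=[CH:12][CH:13]=[C:10]([N+](=O)[O-])[CH2:7][CH2:1]1`, a methyl group stands on C5 and a nitro group on C10. The two saturated ring carbons, C1 and C7, are the ones that carry the transferring hydrogens: C1 is joined to the methyl-bearing C5, and C7 to the nitro-bearing C10. On the partner `[CH:11]#[C:4]Cl`, chlorine stands on C4, and C11 is the terminal carbon. In this step, C1-H1 and C7-H7 break, while H1-C4 and H7-C11 form. The chlorine-bearing carbon thus receives its hydrogen from the ring carbon beside the methyl-bearing position, and the terminal carbon receives its hydrogen from the ring carbon beside the nitro-bearing position. C11-C4 is drawn triple in `C#CCl` and double in `C=CCl`, and the ring comes out as `Cc1ccc([N+](=O)[O-])cc1`.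

The step drawn here, read from left to right, is a transfer of two hydrogens from a cyclohexadiene to an alkyne, drawn as one step.

The saddle point of this step and the minima on both sides were optimised at B3LYP-D3(BJ)/def2-SVP; every other level discussed here is a single point on those geometries. How high does the saddle point stand above the complex of the two partners, and what energy separates the two ends of the path? How far does each number differ from level to level? The discussion concerns these levels and this one saddle point.

The setting, unless another is named: electronic energy, B3LYP-D3(BJ)/def2-SVP, the gas phase, with a barrier measured from the complex of the two partners. The calculation finds a 26.8 kcal/mol barrier above the complex of the two partners, in electronic energy at B3LYP-D3(BJ)/def2-SVP in the gas phase. The two ends of the path are separated by a -57.0 kcal/mol reaction energy between the minima at the two ends of the path, in electronic energy at B3LYP-D3(BJ)/def2-SVP in the gas phase.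

The next level, B3LYP-D3(BJ)/6-31G(d), carries the same functional with another basis set. Its single points on the same set of geometries yield a 28.7 kcal/mol barrier above the complex of the two partners, in electronic energy at B3LYP-D3(BJ)/6-31G(d)//B3LYP-D3(BJ)/def2-SVP in the gas phase. For the two ends of the path they yield a -58.6 kcal/mol reaction energy between the minima at the two ends of the path, in electronic energy at B3LYP-D3(BJ)/6-31G(d)//B3LYP-D3(BJ)/def2-SVP in the gas phase. From B3LYP-D3(BJ)/def2-SVP to B3LYP-D3(BJ)/6-31G(d)//B3LYP-D3(BJ)/def2-SVP the barrier, counted from the complex of the two partners, rises by 1.9 kcal/mol; both barriers are in electronic energy in the gas phase.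

The remaining level, PBE0-D3(BJ)/def2-TZVP, carries another functional and another basis set. Here the single points yield a 26.2 kcal/mol barrier above the complex of the two partners, in electronic energy at PBE0-D3(BJ)/def2-TZVP//B3LYP-D3(BJ)/def2-SVP in the gas phase. Between the two ends of the path stands a -55.5 kcal/mol reaction energy between the minima at the two ends of the path, in electronic energy at PBE0-D3(BJ)/def2-TZVP//B3LYP-D3(BJ)/def2-SVP in the gas phase. From B3LYP-D3(BJ)/def2-SVP to PBE0-D3(BJ)/def2-TZVP//B3LYP-D3(BJ)/def2-SVP the barrier, counted from the complex of the two partners, moves by 0.6 kcal/mol: the two values count as about the same; both barriers are in electronic energy in the gas phase. Outside that comparison, ωB97M-V/def2-TZVP, which benchmarks usually find more accurate, gives this step a barrier of 36.1 kcal/mol on the same geometries.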